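`CC(=O)OC[C@@H]1[C@@H](C)[C@@H:3]2[CH:2]=[CH:6][C@H:8]1[C:7](=O)[O:1]2`

Bonds to break: C8-C7 and C3-O1, in `CC(=O)OC[C@@H]1[C@@H](C)[C@@H:3]2[CH:2]=[CH:6][C@H:8]1[C:7](=O)[O:1]2>>O=[C:7]=[O:1].CC(=O)OC[C@@H]1[C@@H](C)[CH:3]=[CH:2][CH:6]=[CH:8]1`. The step drawn here, read from left to right, is a retro-Diels-Alder loss of carbon dioxide from the bicyclic adduct of a 2-pyrone and an alkene. No new connection between atoms appears in the drawing; every other change is one of bond order between atoms already joined.

Reactant first. It is a bridged lactone: a six-membered carbon ring with a two-atom lactone bridge spanning it. The bridgeheads are C3 and C8. C3 carries one hydrogen, the lactone oxygen O1, the alkene carbon C2, and a ring carbon that holds a methyl group. C8 carries one hydrogen, the carbonyl carbon C7, the alkene carbon C6, and a ring carbon that holds an acetoxymethyl group. These two substituted ring carbons are bonded to each other and form the saturated side of the ring. C2 and C6 each bear one hydrogen and share the only double bond of the ring. C7 holds its carbonyl oxygen and a single bond to O1.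

Losing C8-C7 and C3-O1 sets C7 free with its two oxygens as carbon dioxide, and O1-C7 rises to a double bond. In the carbon ring, C2-C3 and C8-C6 each rise to a double bond and C6-C2 drops to a single bond. The new ring is a conjugated cyclohexadiene, with C3 and C8 now alkene carbons that each keep one hydrogen.

Gas phase, electronic energies, barriers from the reactant at its lowest located minimum; the geometries come from B3LYP-D3(BJ)/def2-SVP. -0.4 kcal/mol: by so much this step's barrier moves from B3LYP/def2-SVP, 31.9 kcal/mol, to B3LYP-D3(BJ)/def2-SVP, 31.5 kcal/mol. In its class, 244 steps computed alike, the same change comes to -0.3 kcal/mol in the median and to between -0.7 kcal/mol and +0.2 kcal/mol in eight of ten: this step lies inside that span. A small median move, -0.3 kcal/mol: the allowance is what to mind; for a next step computed alike expect the barrier at B3LYP-D3(BJ)/def2-SVP within 0.5 kcal/mol of its barrier at B3LYP/def2-SVP plus the class's median: the sum lay that near in eight of ten or more of the steps counted. This step itself: 31.9 kcal/mol at B3LYP/def2-SVP against 31.5 kcal/mol at B3LYP-D3(BJ)/def2-SVP, 0.4 kcal/mol apart; with the median added 31.6 kcal/mol, 0.1 kcal/mol apart: within the allowance. This step is one of the 244 steps counted.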